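`C[O:3][C:6]Cc1ccccc1Cl.C[SiH3:5]`

Three bonds need sorting out here, C6-Si5, C6-H5 and Si5-H5, and they belong to the reaction `C[O:3][C:6]Cc1ccccc1Cl.C[SiH3:5]>>C[O:3][C@H:6](Cc1ccccc1Cl)[SiH2:5]C`. The step drawn here, read from left to right, is an insertion of a singlet carbene into the Si-H bond of a hydrosilane.

On the left stands the carbene `C[O:3][C:6]Cc1ccccc1Cl`. Its reacting atom is C6, which as drawn has two neighbours and no hydrogen: the methoxy oxygen O3 and a methylene carbon. That methylene carbon joins C6 to a benzene ring, and the ring has a chlorine on the carbon next to the one bearing the methylene. The partner is the hydrosilane `C[SiH3:5]`, methylsilane, in which Si5 carries one methyl group and three hydrogens, H5 among them. On the right stands one molecule, `C[O:3][C@H:6](Cc1ccccc1Cl)[SiH2:5]C`. Two bonds are new on this side, C6-Si5 and C6-H5. The bond that is gone is Si5-H5, and H5 passes from silicon to carbon. C6 now has four different neighbours, O3, Si5, the former H5 and the methylene carbon, and the product is drawn with one defined configuration at that centre. Si5 ends up bonded to C6, a methyl carbon and two hydrogens.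

The geometries come from B3LYP-D3(BJ)/def2-SVP and stay the same at both levels; reaction energies are differences between the separate, relaxed molecules of the two sides; electronic energies in the gas phase are used throughout. This step's reaction energy reads -75.8 kcal/mol at B3LYP-D3(BJ)/def2-SVP and -73.2 kcal/mol at ωB97M-V/def2-TZVP: a shift of +2.6 kcal/mol. Within the class, over 39 counted steps, the shift has its median at +2.9 kcal/mol; +1.6 kcal/mol to +3.8 kcal/mol holds eight of ten; this step, one of those counted, lies inside that span. For a further step of this class, add 2.9 kcal/mol to the value at B3LYP-D3(BJ)/def2-SVP, and the result estimates that step's reaction energy at ωB97M-V/def2-TZVP, usually to within 1.3 kcal/mol, as far as that span reaches from the median; what the margin covers is the shift's spread among the counted steps, not the error of either level. Applied to this step, the rule turns -75.8 kcal/mol into -72.9 kcal/mol (plus 2.9 kcal/mol); at ωB97M-V/def2-TZVP the calculation gives -73.2 kcal/mol, a gap of 0.3 kcal/mol, inside the margin.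

How often such an estimate holds was counted on some computed cases of the class; for further cases it may hold less often.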